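Start with the groups that sit on the reacting atoms in this step: `CC(C)(O[CH2:3]O)[CH:5]=[O:7]>>CC1(C)O[CH:3](O)[CH:5]1[OH:7]`. Sorted by what happens to the bonds, this step stands with steps that start from one molecule, from two public data sets, recomputed at one level, in which likewise a carbon-carbon bond forms, a hydrogen-oxygen bond forms, a carbon-hydrogen bond breaks and a carbon-oxygen double bond becomes a single bond. In the steps of one class the same bonds change and the same ones share an atom; the members have at most 10 non-hydrogen atoms.

What do you have on the left? One molecule, `CC(C)([CH:5]=[O:7])O[CH2:3]O`, built around a quaternary carbon that carries two methyl groups, an aldehyde group and an ether oxygen. C5 is the aldehyde carbon: it bears one hydrogen and the double bond to O7, and it is joined directly to the quaternary carbon. And where is C3? It stands on the other side of the ether oxygen, and it bears that oxygen, a hydroxyl group and two hydrogens, one of which is H3. Which bonds change? The C3-H3 bond breaks and the O7-H3 bond forms. C3-C5 is the new carbon-carbon bond, and C5-O7 drops to a single bond. At the saddle point, the reacting atoms C3, C5, O7 and H3 form a ring of four atoms. What is new in the product, `CC1(C)O[CH:3](O)[CH:5]1[OH:7]`? It has a four-membered ring made of the quaternary carbon, the ether oxygen, C3 and C5, and C5 now bears a hydroxyl group made of O7 and the former H3.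

Both barriers count from the minimum at the reactant end of the path, at B3LYP-D3(BJ)/def2-SVP in the gas phase, with geometries and harmonic frequencies of that level; in this class one molecule passes through the saddle point. A barrier with zero-point energy is the electronic barrier plus the change in the energy that vibrations retain at absolute zero. This step's barrier goes from 81.9 kcal/mol in electronic energy to 79.1 kcal/mol with zero-point energy: by -2.8 kcal/mol. 96 of this class's steps give a median correction of -3.5 kcal/mol; their middle four fifths span -4.5 kcal/mol to -2.6 kcal/mol; the step told here lies inside that range. For a further step of the class: its electronic barrier less 3.5 kcal/mol, margin 1.0 kcal/mol: enough in at least four of five counted steps. Applied here the rule yields 78.4 kcal/mol, the calculation 79.1 kcal/mol; that leaves 0.7 kcal/mol, which is inside the margin.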